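Question: how high is the barrier of the rearrangement `C1CC1/[CH:6]=[CH:8]\[CH2:4][O:9][CH:7]=[CH2:3]>>C1CC1[C@@H:6]([CH2:3][CH:7]=[O:9])[CH:8]=[CH2:4]`, and what does that figure depend on?

Read the structures as drawn. In `C1CC1/[CH:6]=[CH:8]\[CH2:4][O:9][CH:7]=[CH2:3]` the oxygen O9 links a vinyl group, C7 and C3, to the methylene carbon C4. C4 is bonded to C8, and C8 is doubly bonded to C6, which carries a cyclopropyl ring. C3-C6 forms and O9-C4 breaks. C7-O9 rises to a double bond, as C4-C8 rises to a double bond, while C3-C7 drops to a single bond and C8-C6 drops to a single bond. The product `C1CC1[C@@H:6]([CH2:3][CH:7]=[O:9])[CH:8]=[CH2:4]` is an aldehyde with a terminal vinyl group. The reacting atoms form a ring of six atoms at the transition state, in the boat shape.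

The forecaster reasoned that trading the enol ether for a carbonyl group should release energy. It reasoned that the change from the cis alkene to a terminal vinyl group would add to this (a mistake, as going to the less substituted alkene costs energy), while the cyclopropyl group's move to a saturated carbon would cost something back. For the barrier, the forecaster thought of the parent ether's chair path and expected the boat to cost extra. It expected the cyclopropyl group to stabilise radical character at C6, but it thought that the group would also sit closer to the ring.

One convention before the energies: what follows is electronic energy at ωB97M-V/def2-TZVP on geometries from B3LYP-D3(BJ)/def2-SVP in the gas phase wherever nothing else is named, with each barrier counted from the reactant at its lowest located minimum. For the saddle point the calculation finds a barrier of 38.6 kcal/mol in electronic energy above the reactant at its lowest located minimum at ωB97M-V/def2-TZVP//B3LYP-D3(BJ)/def2-SVP in the gas phase. The blind forecast of 34.0 kcal/mol for the barrier in electronic energy above the reactant at its lowest located minimum at ωB97M-V/def2-TZVP//B3LYP-D3(BJ)/def2-SVP in the gas phase lies 4.6 kcal/mol under the calculated value. As for the energy of the whole step, the blind forecast of -19.0 kcal/mol for the reaction energy in electronic energy between the separate, relaxed molecules of the two sides at ωB97M-V/def2-TZVP//B3LYP-D3(BJ)/def2-SVP in the gas phase lies 2.8 kcal/mol under the calculated value.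

Now the kind of energy. With vibrations at their ground level, going from electronic energy to electronic energy with zero-point energy at B3LYP-D3(BJ)/def2-SVP in the gas phase lowers the barrier, counted from the reactant at its lowest located minimum, by 2.0 kcal/mol. The enthalpy of activation is the enthalpy of the saddle point above that of the reactant, thermal terms included. Here, going from electronic energy to enthalpy at B3LYP-D3(BJ)/def2-SVP in the gas phase lowers the barrier, counted from the reactant at its lowest located minimum, by 2.2 kcal/mol. The harmonic treatment yields a barrier of 37.6 kcal/mol in free energy (harmonic, 1 atm) above the reactant at its lowest located minimum at ωB97M-V/def2-TZVP//B3LYP-D3(BJ)/def2-SVP in the gas phase. Treating the low modes separately gives a barrier of 37.1 kcal/mol in free energy (low modes after Grimme, 1 atm) above the reactant at its lowest located minimum at ωB97M-V/def2-TZVP//B3LYP-D3(BJ)/def2-SVP in the gas phase. At the other standard state stands a barrier of 37.1 kcal/mol in free energy (low modes after Grimme, 1 M) above the reactant at its lowest located minimum at ωB97M-V/def2-TZVP//B3LYP-D3(BJ)/def2-SVP in the gas phase.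

Finally the level of theory: on the geometries optimised at B3LYP-D3(BJ)/def2-SVP, the saddle point's and those of the minima on both sides, the barrier in electronic energy above the reactant at its lowest located minimum in the gas phase comes to 32.4 kcal/mol at B3LYP-D3(BJ)/def2-SVP, 39.2 kcal/mol at M06-2X/6-311+G(d,p), 36.2 kcal/mol at PBE0-D3(BJ)/def2-SVP, 40.2 kcal/mol at ωB97X-D/def2-SVP and 38.6 kcal/mol at ωB97M-V/def2-TZVP.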